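The structure is drawn here: `C(C)c1c([c:8]([c:5](OC)nc1C)[NH:1][C:3]([CH3:2])=[O:7])[C@]([O:4]C(C)=O)(C)c1cc(C)cc(c1)C`. Start at the ethyl group on the pyridine ring and walk round the ring. A carbon bearing a methyl group comes next, then the ring nitrogen, then C5 with its methoxy group, then C8, which carries N1. The last ring carbon, bonded to the ethyl-bearing carbon, holds a quaternary stereocentre with a methyl group, a dimethylphenyl ring and the acetate oxygen O4. N1 holds H1 and the acetyl group, whose carbonyl carbon C3 bears O7 and the methyl carbon C2. The step is a turn around the carbon-nitrogen bond of an N-aryl amide. The axis C3-N1 therefore sits on a ring carbon with the methoxy-bearing C5 on one flank and the stereocentre's ring carbon on the other. Both energies and geometries were produced by OrbMol v2, a neural network potential. The drawing leaves several questions open. Which group on N1 ends beside O7? Does N1 keep its geometry through the turn? Does the pyridine ring stay still while the acetyl group moves, and does H1 reach toward O4 on the way?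

C8 and H1 trade places: C8 is on the side of O7 at the start, H1 at the end. C3-N1 passes from 1.37 Å at the start to 1.46 Å at the saddle point and to 1.37 Å at the end. The angle sum at N1 moves from 354° through about 335° at the transition state to 360°. C8-N1 turns as well on the way: the tilt about C8-N1, counted from flat, goes from about 75° at the start to about 35° in the transition structure and to about 60° at the end. At the transition state H1···O4 is 2.1 Å; it is 3.4 Å at the start and 2.5 Å at the end. The potential mimics ωB97M-V/def2-TZVPD. At the saddle point both groups on N1 lean toward O7, one on each face of the carbonyl plane.

Numbers mean gas-phase electronic energy, counted from the starting form, unless said otherwise. The turn costs a 16.7 kcal/mol barrier in electronic energy. One initial conformer underlies the barrier. The thermal treatment gives 15.9 kcal/mol as the free energy of activation at 298 K (Grimme's treatment of low modes). The end lies at 0.7 kcal/mol in electronic energy against the start, which counts as level. In free energy at 298 K, end minus start is 1.2 kcal/mol. Just one of the two paths over the top was calculated.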